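The bonds to make and break stand in the drawing itself: `C/[N+:9]([CH2-:4])=[CH:6]\C#N.O=[N+]([O-])[CH:2]=[CH2:8]>>C[N:9]1[CH2:4][C@H:2]([N+](=O)[O-])[CH2:8][C@@H:6]1C#N`. Two new bonds have to be made, C6-C8 and C4-C2, and nothing is broken outright; C8-C2 and C6-N9 drop to single bonds in the same step.

Take the first reactant, `[CH2-:4]/[N+:9](C)=[CH:6]/C#N`. Its middle atom is N9, which carries a methyl group and a formal plus charge. On one side of N9 sits C4, a methylene carbon with a formal minus charge. On the other side sits C6, joined to N9 by a double bond and carrying a cyano group and one hydrogen. So C4, N9 and C6 form a chain of three atoms, and the two ends of that chain are the carbons that take on new partners.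

The second reactant, `[CH2:8]=[CH:2][N+](=O)[O-]`, is a two-carbon alkene: C2 and C8 are joined by a double bond, with a nitro group on C2 and only hydrogens on C8.

Now pair up the ends. C4 goes to C2, the carbon with the nitro group, and C6 goes to C8, the bare methylene end. That pairing is the one the drawing gives, and it puts the nitro and cyano groups on ring carbons with C8 between them.

The product, `C[N:9]1[CH2:4][C@H:2]([N+](=O)[O-])[CH2:8][C@@H:6]1C#N`, is a five-membered ring with one nitrogen in it. Walking round it from N9 you pass C4, C2, C8 and C6 and come back to N9. The methyl group stays on N9, which is now a neutral amine nitrogen, and C2 and C6 are stereocentres as drawn. The formal charges of the first reactant are gone.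

Each number in a solvent rests on single points at the gas-phase geometries, in electronic energy at B3LYP-D3(BJ)/def2-SVP, and is set against the gas phase; the barrier is counted from the complex of the two partners; up to 0.5 kcal/mol counts as about the same. In the calculation, the endo transition state of this step has a barrier of 0.7 kcal/mol in the gas phase. The conductor-like model lowers the barrier by 0.5 kcal/mol in acetonitrile and lowers it by 0.3 kcal/mol in toluene: both count as about the same as in the gas phase. SMD lowers the barrier by 0.4 kcal/mol in acetonitrile and leaves it unchanged to the tenth of a kcal/mol in toluene: both count as about the same as in the gas phase. The conductor-like model and SMD lie within 0.5 kcal/mol of each other in the barrier, for each solvent. The charges are IAO charges. The labelled atoms are C2, the alkene carbon with the nitro group, C8, the alkene's methylene end, C4, the methylene carbon on N9, C6, the carbon with the cyano group, and N9 itself; C6-C8 and C4-C2 form between them, and C8-C2 and C6-N9 drop to single bonds. The labelled atoms bear about as much charge, whatever its sign, at the transition state as at the reactant end of the path. Of every 100 steps computed alike whose labelled atoms bear about as much charge, signs aside, at the transition state, acetonitrile in the conductor-like model lowers the barrier in 51, leaves it about the same in 33 and raises it in 16: this step is one of the 33 with about the same barrier; in SMD acetonitrile leaves this step's barrier about the same.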